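`N#CC[N:9]=[N+:7]=[N-:5].C[C:1](C)=[CH2:6]`

If one methyl group on the alkene becomes a methoxymethyl group, what changes in its addition to the azide?

Start with what both reactions share. Each one uses the azide `N#CC[N:9]=[N+:7]=[N-:5]`, whose N9 carries a cyanomethyl group. Each alkene has a methylene end, C6, and a substituted end, C1, and C1 carries one methyl group in both. In both reactions N9 bonds to C1 and N5 bonds to C6. Those are two new bonds, and a ring of five atoms closes: C1, N9, N7, N5 and C6. C1-C6 drops to a single bond in the same step, and N9-N7 drops to a single bond as well.

What differs is the second group on C1. The methyl member, `[CH2:6]=[C:1](C)C`, has a methyl group there. The methoxymethyl member, `[CH2:6]=[C:1](C)COC`, has a methoxymethyl group, with its oxygen one carbon away from C1. The change sits directly on an atom that gains a bond, and C6, the other alkene carbon, is next to that atom.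

That leaves three questions. What happens to the barrier? At the transition state, how far has each new bond come, and what charge sits on the reacting atoms? And where does each reaction end?

Take the barrier to begin with. The level is ωB97M-V/def2-TZVP//B3LYP-D3(BJ)/def2-SVP in the gas phase and the energies are given in electronic energy, unless something else is named; a barrier is counted from the separated molecules. In the calculation, from the methyl member to the methoxymethyl member the barrier in electronic energy above the separated molecules at ωB97M-V/def2-TZVP//B3LYP-D3(BJ)/def2-SVP in the gas phase goes down by 4.9 kcal/mol, from 18.9 kcal/mol to 14.0 kcal/mol.

Now take the two transition states, one member beside the other. Bond orders are Wiberg bond orders in the IAO basis and charges are IAO charges, at B3LYP-D3(BJ)/def2-SVP. As for the place along the path, the transition state is early in both members. The group stands on C1. The next bond to ask about is N9-C1, whose carbon carries the change, and then N5-C6 at the methylene end. The charges on N9, N5, C1 and C6 belong to the same inspection. Setting the members side by side on all of these, the calculation finds that the two members are about the same in the share of its change in bond order that N9-C1 has made, the share of its change in bond order that N5-C6 has made, the charge on N9, the charge on N5, the charge on C1 and the charge on C6, all at the transition state.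

Where the step ends is the remaining question. Each member gives a five-membered ring with a nitrogen-nitrogen double bond between N7 and N5, and C1 now bears N9 in that ring. On the energy of this ring closure, the computed result is that the reaction energy in electronic energy between the separate, relaxed molecules of the two sides at ωB97M-V/def2-TZVP//B3LYP-D3(BJ)/def2-SVP in the gas phase for the methyl member, -32.7 kcal/mol, is higher than that for the methoxymethyl member, -36.6 kcal/mol.

The optimised structures themselves supply a last pair of barriers: the barrier in electronic energy above the separated molecules at B3LYP-D3(BJ)/def2-SVP in the gas phase for the methyl member, 12.2 kcal/mol, is higher than that for the methoxymethyl member, 6.5 kcal/mol.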